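`CS[C:7](=[S:3])[O:8][C@H:5](C(F)(F)F)[CH2:1]C#N`

A: Start with what is drawn. C5 carries the trifluoromethyl group and the oxygen O8, and its neighbour C1 carries the cyano group and the hydrogen H1.
B: And what is O8 joined to?
A: To C7, which also bears the thiocarbonyl sulfur S3 and a methylthio group. The step as drawn is `CS[C:7](=[S:3])[O:8][C@H:5](C(F)(F)F)[CH2:1]C#N>>CS[C:7]([SH:3])=[O:8].N#C/[CH:1]=[CH:5]/C(F)(F)F`.
B: Which bonds change?
A: H1-S3 forms, H1-C1 breaks and C5-O8 breaks. C1-C5 rises to a double bond, O8-C7 rises to a double bond and C7-S3 drops to a single bond. At the transition state the reacting atoms S3, C7, O8, C5, C1 and H1 form a ring of six atoms. As drawn, from left to right, this step is a Chugaev elimination.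
B: How high would the barrier be, judged from the structures alone?
A: The forecaster pictured a polar transition state with partial positive character on C5. It reasoned that the trifluoromethyl group on C5 would destabilise that charge and push the barrier upward. It argued that the cyano group on C1 should acidify H1 and stabilise the negative character building on C1. The forecaster concluded that the two effects would partly cancel. It judged the penalty at C5 to weigh the heavier of the two.
B: And the overall energy of the step?
A: The forecaster thought the new carbonyl and the conjugation of the alkene with the cyano group would help. It expected the weak sulfur-hydrogen bond and the lost carbon-oxygen bond to leave the electronic energy uphill.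
B: Now the calculation. On what terms are its energies quoted?
A: Unless something else is named, an energy here is an electronic energy at ωB97M-V/def2-TZVP on geometries from B3LYP-D3(BJ)/def2-SVP in the gas phase and a barrier is counted from the reactant at its lowest located minimum.
B: Then how high is the saddle point?
A: The saddle point comes with a 45.6 kcal/mol barrier above the reactant at its lowest located minimum, in electronic energy at ωB97M-V/def2-TZVP//B3LYP-D3(BJ)/def2-SVP in the gas phase. The blind forecast of 37.0 kcal/mol for the barrier in electronic energy above the reactant at its lowest located minimum at ωB97M-V/def2-TZVP//B3LYP-D3(BJ)/def2-SVP in the gas phase turned out 8.6 kcal/mol too low.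
B: Does the path offer a second starting point?
A: Yes, the path has a starting point of its own, with a 39.0 kcal/mol barrier above the minimum at the reactant end of the path, in electronic energy at ωB97M-V/def2-TZVP//B3LYP-D3(BJ)/def2-SVP in the gas phase.
B: What do other levels make of the same geometries?
A: With the saddle point and the minima on both sides kept as optimised at B3LYP-D3(BJ)/def2-SVP, the barrier in electronic energy above the reactant at its lowest located minimum in the gas phase comes to 40.3 kcal/mol at B3LYP-D3(BJ)/def2-SVP, 41.0 kcal/mol at B3LYP/6-31G(d), 40.4 kcal/mol at PBE0-D3(BJ)/def2-TZVP and 45.6 kcal/mol at ωB97M-V/def2-TZVP. Going from B3LYP-D3(BJ)/def2-SVP to B3LYP/6-31G(d)//B3LYP-D3(BJ)/def2-SVP, in electronic energy in the gas phase, moves the barrier, counted from the reactant at its lowest located minimum, by 0.7 kcal/mol: the two values count as about the same. Going from B3LYP-D3(BJ)/def2-SVP to PBE0-D3(BJ)/def2-TZVP//B3LYP-D3(BJ)/def2-SVP, in electronic energy in the gas phase, moves the barrier, counted from the reactant at its lowest located minimum, by 0.1 kcal/mol: the two values count as about the same.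
B: And a continuum model of acetonitrile?
A: The barrier, counted from the reactant at its lowest located minimum, moves by 0.8 kcal/mol on the way from the gas phase into a conductor-like polarizable continuum model of acetonitrile, at B3LYP-D3(BJ)/def2-SVP, in electronic energy: the two values count as about the same. The barrier, counted from the reactant at its lowest located minimum, moves by 0.5 kcal/mol on the way from the gas phase into the SMD (solvation model based on density) continuum model of acetonitrile, at B3LYP-D3(BJ)/def2-SVP, in electronic energy: the two values count as about the same.
B: And of toluene?
A: The barrier, counted from the reactant at its lowest located minimum, moves by 0.5 kcal/mol on the way from the gas phase into a conductor-like polarizable continuum model of toluene, at B3LYP-D3(BJ)/def2-SVP, in electronic energy: the two values count as about the same. The barrier, counted from the reactant at its lowest located minimum, moves by 0.3 kcal/mol on the way from the gas phase into the SMD (solvation model based on density) continuum model of toluene, at B3LYP-D3(BJ)/def2-SVP, in electronic energy: the two values count as about the same.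
B: Where does the step lead?
A: The path ends with a -0.2 kcal/mol reaction energy between the minima at the two ends of the path, in electronic energy at ωB97M-V/def2-TZVP//B3LYP-D3(BJ)/def2-SVP in the gas phase. The calculation also returns a -1.8 kcal/mol reaction energy between the minima at the two ends of the path, in electronic energy at B3LYP-D3(BJ)/def2-SVP in the gas phase. The step has a 12.3 kcal/mol reaction energy between the separate, relaxed molecules of the two sides, in electronic energy at ωB97M-V/def2-TZVP//B3LYP-D3(BJ)/def2-SVP in the gas phase. As for the energy of the whole step, the blind forecast of 8.0 kcal/mol for the reaction energy in electronic energy between the separate, relaxed molecules of the two sides at ωB97M-V/def2-TZVP//B3LYP-D3(BJ)/def2-SVP in the gas phase turned out 4.3 kcal/mol too low.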